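Look first at what sits on the reacting atoms. In `c1ccc([N+:8](=[CH2:4])[O-:9])cc1` the carbon C4 is a bare methylene end, N8 carries the phenyl ring and a formal positive charge, and O9 carries the negative one. In `C1[CH:6]=[CH:3]1` the atoms C6 and C3 share the double bond of a three-membered ring. What has to happen? C4-C6 forms and O9-C3 forms, while C6-C3 drops to a single bond and C4-N8 drops to a single bond. The product `c1ccc(N2C[C@@H]3C[C@@H]3O2)cc1` has a five-membered ring fused to the three-membered one.

What would you expect before seeing any number? The forecaster reasoned that the phenyl group lies away from both new bonds and should cost the approach next to nothing. It thought that the bent double bond of the small ring should be easy to attack, so the barrier was expected to lie under that of an ordinary alkene. The forecaster argued that the change from trigonal to tetrahedral carbons should release extra energy, so the step was expected to give off more than such additions usually do.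

One term will come up further on, and you should have it ready. What does the treatment of low modes after Grimme do? It places the entropy of each vibration between that of a harmonic oscillator and that of a free rotor, the closer to the rotor the softer the vibration, while zero-point energy and enthalpy stay harmonic.

Now you need a convention: energies are given in electronic energy at ωB97M-V/def2-TZVP//B3LYP-D3(BJ)/def2-SVP in the gas phase, unless something else is named, and a barrier is counted from the separated molecules. For the endo saddle point the calculation finds a barrier in electronic energy above the separated molecules at ωB97M-V/def2-TZVP//B3LYP-D3(BJ)/def2-SVP in the gas phase that comes to 3.2 kcal/mol. On the height of that climb, the blind forecast of 9.0 kcal/mol for the barrier in electronic energy above the separated molecules at ωB97M-V/def2-TZVP//B3LYP-D3(BJ)/def2-SVP in the gas phase lies 5.8 kcal/mol over the calculated value. Across the whole step there is a -63.1 kcal/mol reaction energy in electronic energy between the separate, relaxed molecules of the two sides at ωB97M-V/def2-TZVP//B3LYP-D3(BJ)/def2-SVP in the gas phase. The blind forecast of -52.0 kcal/mol for the reaction energy in electronic energy between the separate, relaxed molecules of the two sides at ωB97M-V/def2-TZVP//B3LYP-D3(BJ)/def2-SVP in the gas phase lies 11.1 kcal/mol over the calculated value.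

Is that the only barrier you can quote for this saddle point? Walk through the kinds of energy. To begin with, going from electronic energy to electronic energy with zero-point energy at B3LYP-D3(BJ)/def2-SVP in the gas phase raises the barrier, counted from the separated molecules, by 1.4 kcal/mol. Next, going from electronic energy to enthalpy at B3LYP-D3(BJ)/def2-SVP in the gas phase moves the barrier, counted from the separated molecules, by 0.7 kcal/mol, which counts as about the same. Then the free energy: going from electronic energy to free energy (harmonic, 1 atm) at B3LYP-D3(BJ)/def2-SVP in the gas phase raises the barrier, counted from the separated molecules, by 13.3 kcal/mol. With the low modes treated after Grimme you get a barrier in free energy (low modes after Grimme, 1 atm) above the separated molecules at ωB97M-V/def2-TZVP//B3LYP-D3(BJ)/def2-SVP in the gas phase that comes to 16.8 kcal/mol. Change the standard state and keep all modes harmonic, and the same saddle point has a barrier in free energy (harmonic, 1 M) above the separated molecules at ωB97M-V/def2-TZVP//B3LYP-D3(BJ)/def2-SVP in the gas phase that comes to 14.5 kcal/mol.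

From where do you count? The two partners can also form a complex, and from that starting point the computed value is a barrier in electronic energy above the complex of the two partners at ωB97M-V/def2-TZVP//B3LYP-D3(BJ)/def2-SVP in the gas phase that comes to 7.3 kcal/mol.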